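How much does the barrier of this step differ from one level of theory to another?

Let us start with the ring of atoms in which the bonds change, and with the reaction as drawn: `CO[B:3](OC)[CH2:5][C:6]#[C:4]c1ccncc1.[CH2:8]=[O:1]>>CO[B:3](OC)[O:1][CH2:8][C:4](c1ccncc1)=[C:6]=[CH2:5]`. At the saddle point the reacting atoms form a ring of six: B3, O1, C8, C4, C6 and C5. Walk round it on the drawn structures. On the left, B3 carries two methoxy groups and the methylene carbon C5; C5 is joined to C6, C6 is triple-bonded to C4, and C4 bears the pyridine ring. The second molecule is formaldehyde, with O1 double-bonded to C8. On the right, C4-C8 is a new bond and B3-O1 is a new bond, while C5-B3 is lost. So two bonds form and one breaks. The drawing also shows how the remaining links of the ring change: C6-C5 rises to a double bond, O1-C8 drops to a single bond, and C4-C6 is double on the right, so C4, C6 and C5 end up as a chain of two double bonds.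

The step drawn here, read from left to right, is a propargylboration of an aldehyde, in which the far end of the triple bond takes the carbonyl carbon over a ring of six.

Now to your question. The saddle point and the minima on both sides were optimised at B3LYP-D3(BJ)/def2-SVP, and the other two levels, B3LYP/def2-SVP and M06-2X/6-31G(d), are single points on those geometries. That leaves three things open. What does going to each of the other levels do to the barrier? How high is the barrier at each level? And how high is it when counted from the complex of the two partners?

The level is B3LYP-D3(BJ)/def2-SVP in the gas phase and the energies are given in electronic energy, unless something else is named; a barrier is counted from the separated molecules.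

Begin with the shifts, one level at a time. In the calculation, in electronic energy in the gas phase, the change from B3LYP-D3(BJ)/def2-SVP to B3LYP/def2-SVP//B3LYP-D3(BJ)/def2-SVP raises the barrier, counted from the separated molecules, by 6.9 kcal/mol. For the second single-point level, the computed result is that in electronic energy in the gas phase, the change from B3LYP-D3(BJ)/def2-SVP to M06-2X/6-31G(d)//B3LYP-D3(BJ)/def2-SVP moves the barrier, counted from the separated molecules, by 0.3 kcal/mol, which counts as about the same.

With the shifts in hand, we can ask how high the saddle point stands. The calculation finds that on the geometries optimised at B3LYP-D3(BJ)/def2-SVP, the saddle point's and those of the minima on both sides, the barrier in electronic energy above the separated molecules in the gas phase comes to 0.7 kcal/mol at B3LYP-D3(BJ)/def2-SVP, 7.6 kcal/mol at B3LYP/def2-SVP and 0.4 kcal/mol at M06-2X/6-31G(d).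

Now the reaction energies, from the left side of the drawing to the right. The computed value for the whole step is a -51.0 kcal/mol reaction energy in electronic energy between the separate, relaxed molecules of the two sides at B3LYP-D3(BJ)/def2-SVP in the gas phase. Next comes a -45.4 kcal/mol reaction energy in electronic energy between the separate, relaxed molecules of the two sides at B3LYP/def2-SVP//B3LYP-D3(BJ)/def2-SVP in the gas phase. Then comes a -53.2 kcal/mol reaction energy in electronic energy between the separate, relaxed molecules of the two sides at M06-2X/6-31G(d)//B3LYP-D3(BJ)/def2-SVP in the gas phase.

Now the other starting point, the complex of the two partners. Counted that way, the calculation arrives at a 9.2 kcal/mol barrier in electronic energy above the complex of the two partners at B3LYP-D3(BJ)/def2-SVP in the gas phase. Alongside it stands a 9.1 kcal/mol barrier in electronic energy above the complex of the two partners at M06-2X/6-31G(d)//B3LYP-D3(BJ)/def2-SVP in the gas phase.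

Back at the geometry's own level, what separates the two starting points? Counted from the complex of the two partners the barrier in electronic energy at B3LYP-D3(BJ)/def2-SVP in the gas phase is 8.5 kcal/mol higher than counted from the separated molecules. Keep basis-set superposition in mind: with a double-zeta basis, partners that sit close use each other's basis functions, so the complex and the saddle point both come out a few kcal/mol too low relative to the separated molecules.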